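The forecaster thought one thing on seeing `C/[N+:6]([CH2-:8])=[CH:7]/[C:9](C)=[O:2].C[C:5]#[C:10]CC#N>>C[N:6]1[CH2:8][C:10](CC#N)=[C:5](C)[C@H:7]1[C:9](C)=[O:2]`: the two ends of the dipole should be quite different. As drawn, from left to right, this step is a 1,3-dipolar cycloaddition of an azomethine ylide to an alkyne. Partner A is `[CH2-:8]/[N+:6](C)=[CH:7]\[C:9](C)=[O:2]`, which bears O2, N6, C7, C8 and C9, and partner B is `C[C:5]#[C:10]CC#N`, which bears C5 and C10. C8 is the methylene end of partner A, bonded to N6, and C7 at the other end carries the acetyl group, whose carbonyl is C9-O2. In partner B, C10 carries the cyanomethyl arm and C5 carries a methyl group. Two bonds form, C7-C5 and C8-C10. The product is a five-membered ring with the nitrogen in it and a carbon-carbon double bond across from the nitrogen.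

The forecaster reasoned that the bare methylene end C8 would be the most electron-rich site. It reasoned that the acetyl group would pull charge away from C7. The forecaster judged that the cyano group would activate C10 only weakly and that the methyl group on C5 would be mildly donating. The forecaster concluded that the forming bond to C10 should be the shorter of the two at the transition state, while the bond to C5 should be the longer. The forecaster argued that an essentially unactivated alkyne and a somewhat stabilized ylide would keep the barrier from being tiny. That weak polarization was thought to keep the transition state midway along the path.

Now to what the calculation has for this step. The search ends at a saddle point with a single imaginary frequency of 340i cm-1, and the path runs in one stage. Its shape is s-cis, with the oxygen of the carbonyl group on C7 on the same side of its bond to C7 as the double bond C7-N6.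

The optimised structure has, at the methylene end, a C8-C10 distance of 2.25 Å at the transition state. The forecast of 2.25 Å for C8-C10 turned out exactly right, which counts as a hit. At the acetyl-bearing end it has a C7-C5 distance of 2.55 Å. The forecast of 2.50 Å for C7-C5 turned out 0.05 Å too short, which counts as a hit. The product ring carries a C8-C10 distance of 1.51 Å at the product end of the path and a C7-C5 distance of 1.52 Å.

How far along the path do these distances place the step? The charges are IAO charges and the bond orders are of Wiberg's kind, in the IAO basis, at B3LYP-D3(BJ)/def2-SVP. On that measure the transition state has C8-C10 with a bond order of 0.30 at the transition state and C7-C5 with a bond order of 0.19. Around these two bonds, the acetyl group has C9-O2 with a bond order of 1.69 and C7-C9 with a bond order of 1.16. The alkyne carbons stand at C5-C10 with a bond order of 2.49, and the methylene end has C8-N6 with a bond order of 1.38. C8-C10 has covered 29% of the way to its product bond order, and C7-C5 has covered 20% of the way to its product bond order. On average the two forming bonds stand at 24% of their change in bond order. The blind forecast that the transition state would be central does not hold: the transition state is early.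

Between the partners, partner A has given up 0.10 e of charge at the transition state, and partner B has taken up 0.10 e of charge at the transition state. Of the two frontier pairings, the gap from the HOMO of partner A to the LUMO of partner B at B3LYP-D3(BJ)/def2-SVP, 5.5 eV, is smaller than the gap from the HOMO of partner B to the LUMO of partner A at B3LYP-D3(BJ)/def2-SVP, 6.2 eV.

The energy side comes last. Here the level is ωB97M-V/def2-TZVP//B3LYP-D3(BJ)/def2-SVP in the gas phase, energies are told in electronic energy and a barrier is measured from the complex of the two partners, save where something else is named. Next comes the energy of bending the two partners into shape and of their contact. The 8.9 kcal/mol of electronic energy to distort partner A, the 12.2 kcal/mol of electronic energy to distort partner B and the electronic interaction energy of -19.0 kcal/mol between them add up to the barrier of 2.1 kcal/mol in electronic energy above the separated molecules at B3LYP-D3(BJ)/def2-SVP in the gas phase. Over the whole step the calculation gives a -63.7 kcal/mol reaction energy at ωB97M-V/def2-TZVP//B3LYP-D3(BJ)/def2-SVP in the gas phase, in electronic energy, between the minima at the two ends of the path. The climb itself comes to a barrier of 14.7 kcal/mol at ωB97M-V/def2-TZVP//B3LYP-D3(BJ)/def2-SVP in the gas phase, in electronic energy, above the complex of the two partners. The blind forecast of 17.0 kcal/mol for the barrier in electronic energy above the complex of the two partners at ωB97M-V/def2-TZVP//B3LYP-D3(BJ)/def2-SVP in the gas phase turned out 2.3 kcal/mol too high.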